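Which bonds have to change in this step, `[F:1][C:5][F:6].CC[C:4]#[C:8]c1ccc(C#N)cc1>>CC[C:4]1=[C:8](c2ccc(C#N)cc2)[C@:5]1([F:1])[F:6]`, and what does its reaction energy come to?

Two new bonds have to be made, C5-C4 and C5-C8, and both start from the same carbon, C5, while the triple bond C4-C8 has to become a double bond. The step drawn here, read from left to right, is an addition of a singlet carbene to an alkyne (a cyclopropene forms). Take the left side one molecule at a time. The carbene is difluorocarbene: C5 carries the two fluorine atoms, F1 and F6, and has just two bonds on this side of the arrow. The alkyne has C4 and C8 as its two triply bonded carbons, and the groups at its two ends differ. An ethyl group sits on C4. On C8 sits a benzene ring, and that ring carries a cyano group at the para position. On the right side stands a single molecule, a cyclopropene, whose three-membered ring is made of carbon atoms alone and has its double bond inside the ring. C5 has four bonds on this side, and C4 and C8 each have one new neighbour in it. The drawing shows no bond that breaks outright between two atoms, and every atom of the two reactants is present in the product. No atom carries a formal charge on either side.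

A single level serves throughout, B3LYP-D3(BJ)/def2-SVP in the gas phase, for geometries and harmonic frequencies too; each reaction energy is the difference between the separate, relaxed molecules of the two sides: what the product side has, less what the reactant side has; the class is one in which two molecules become one; each species counts as an ideal gas at 1 atm, 298.15 K. The correction of this step is +16.9 kcal/mol: its reaction energy is -56.6 kcal/mol in electronic energy and -39.7 kcal/mol in free energy. By itself the entropy term is +14.2 kcal/mol: of two molecules' translation and rotation only one molecule's is left in the product; the rest of the correction, +2.7 kcal/mol, is zero-point energy and thermal enthalpy. Across all classes, over 22,021 computed steps in which two molecules become one (none larger than 28 non-hydrogen atoms), the middle one of the corrections is +18.1 kcal/mol; four in five stay between +16.1 kcal/mol and +19.7 kcal/mol; so a step of no known class is estimated by its electronic reaction energy plus 18.1 kcal/mol, with 2.0 kcal/mol as the margin. That margin comes from the classes counted, most of them cycloadditions, and does not hold for every class: many steps that join two molecules add only about 15 kcal/mol. Narrowed to this class (239 counted steps) the median correction is +16.0 kcal/mol and four in five fall between +15.2 kcal/mol and +16.9 kcal/mol; this step's own correction lies at the upper end of that range. Knowing the class sharpens the estimate: add 16.0 kcal/mol to the electronic reaction energy of a further step to reach the one in free energy, margin 0.9 kcal/mol, as far as that range reaches from the median; a margin here is on the correction alone, not on the reaction energy's own accuracy. This step by the coarser rule: -38.5 kcal/mol, against -39.7 kcal/mol from the calculation, a gap of 1.2 kcal/mol, inside that rule's margin of 2.0 kcal/mol. With the class known, -56.6 kcal/mol plus 16.0 kcal/mol comes to -40.6 kcal/mol, which leaves 0.9 kcal/mol to the computed -39.7 kcal/mol, inside the class's margin of 0.9 kcal/mol; on this step the class's rule is the closer of the two.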